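`Cl[C:6]1=[CH:8][CH2:7][S:9][CH:3]=[CH:1]1`

S9-C7 is the one bond that has to break in `Cl[C:6]1=[CH:8][CH2:7][S:9][CH:3]=[CH:1]1>>Cl/[C:6]([CH:8]=[CH2:7])=[CH:1]/[CH:3]=[S:9]`. The step drawn here, read from left to right, is a six-electron ring opening of a 2H-thiopyran, in which the bond from sulfur to the saturated ring carbon breaks, to an open-chain thiocarbonyl compound with a cis middle double bond. No bond has to form between atoms that are apart in the reactant. The reactant is a six-membered ring of five carbons and one sulfur, with the ring order C6, C8, C7, S9, C3, C1. Its two double bonds are C6-C8 and C1-C3. Chlorine stands on C6, and C8, C1 and C3 each bear one hydrogen. C7 is a methylene group between C8 and S9, and S9 is bonded to C7 and C3. Three bonds gain order: C7-C8, C6-C1 and S9-C3 each rise to a double bond. C8-C6 and C1-C3 each drop to a single bond. In the product, C7 is a methylene end of the chain, and S9 is a thiocarbonyl sulfur at the other end, bonded to C3 alone. The two barriers are taken from the reactant at its lowest located minimum; one level serves throughout, B3LYP-D3(BJ)/def2-SVP, for geometries and harmonic frequencies too; free energies are for an ideal gas at 1 atm, 298.15 K; in this class one molecule passes through the saddle point. The Gibbs free energy of activation is the electronic barrier plus the changes in zero-point energy and thermal enthalpy, plus the entropy term, which is minus the temperature times the change in entropy. A correction of -1.4 kcal/mol leads from this step's barrier of 22.3 kcal/mol in electronic energy to 20.9 kcal/mol in free energy. By itself the entropy term is -0.1 kcal/mol: on one molecule's way to the saddle point, translation and nearly all rotation stay as they were. 290 steps of the class are counted: their median correction is -1.6 kcal/mol, and four of five run from -2.0 kcal/mol to -1.2 kcal/mol; this step's correction lies inside that range. Taking 1.6 kcal/mol off the electronic barrier of each of these steps gave the one in free energy to within 0.4 kcal/mol in at least four cases in five: the margin to keep. Here: 20.7 kcal/mol with the median correction, 20.9 kcal/mol by the calculation: 0.2 kcal/mol apart, inside the margin. This step's electronic barrier is better taken from ωB97M-V/def2-TZVP, which on the same geometries gives 30.5 kcal/mol.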